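`C[CH:3]=[C:6]=O.Fc1ccc([CH:7]=[O:4])cc1`

Study notes, groups as drawn. On one partner, C3 carries a methyl group and one hydrogen and is double-bonded to C6. C6 has no substituent of its own: its other double bond goes to an oxygen, so C6 stands between two double bonds. That molecule is methylketene, `C[CH:3]=[C:6]=O`. On the other partner, C7 carries one hydrogen and an aromatic ring and is double-bonded to O4. The ring is a benzene ring with a single substituent besides C7, a fluorine para to C7. That molecule is para-fluorobenzaldehyde, `Fc1ccc([CH:7]=[O:4])cc1`.

Now the reaction. Two bonds form in this step: C3-C7 forms between the methyl-bearing carbon and the aldehyde carbon, and C6-O4 forms between the central carbon of the ketene and the aldehyde oxygen. In the same step, C3-C6 drops to a single bond and C7-O4 drops to a single bond.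

The product, `C[C@@H:3]1[C:6](=O)[O:4][C@@H:7]1c1ccc(F)cc1`, is drawn with a four-membered ring of three carbons and one oxygen. Going round that ring, the order is C3, C6, O4, C7 and back to C3. C3 keeps its methyl group and its hydrogen and is now a ring carbon with a defined configuration. C6 keeps its outer oxygen as a carbonyl group, and with O4 on the same carbon the ring is a cyclic ester. C7 keeps its hydrogen and the fluorinated aromatic ring, and it also has a defined configuration as drawn. The methyl group and the aromatic ring therefore end up on neighbouring ring carbons, joined through C3-C7. The fluorine stays where it was on the aromatic ring. Every atom of both partners is in the product, and nothing leaves.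

40 reactions that we have computed ourselves make up a card of this reaction's class: each, as drawn, a [2+2] cycloaddition of a ketene with a carbonyl compound to a beta-lactone, each with a path that joins its two ends; all of them pair a monosubstituted ketene with an aromatic aldehyde. The level is ωB97M-V/def2-TZVP//B3LYP-D3(BJ)/def2-SVP in the gas phase, the energies are electronic, and a barrier counts from the separated molecules. From 12.4 kcal/mol to 24.0 kcal/mol run the middle eight tenths of the card's barriers; the median of all is 19.0 kcal/mol. With each member left out in turn, the median of the others misses its barrier by 3.7 kcal/mol on the mean and comes within two kcal/mol for 30% of them. Made without this reaction, the estimate is 19.0 kcal/mol. Calculated, the barrier is 24.5 kcal/mol. Among the card's barriers this one lies over the upper end of the span that holds eight of ten. At 5.5 kcal/mol too low, the estimate's miss is larger than the card's mean error of 3.7 kcal/mol. At the saddle point, for C3-C7 the card's middle eight tenths run from 2.45 Å to 2.60 Å, the card's estimate is 2.55 Å, the calculated length 2.49 Å; for C6-O4 the card's middle eight tenths run from 1.62 Å to 1.78 Å, the card's estimate is 1.70 Å, the calculated length 1.67 Å. By how far its bonds have changed, this is an early transition state.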